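On seeing the structures, the forecaster thought of a four-centre shift that should normally cost a great deal. What is there to read before any number? The reactant is `O=[C:3]1C[CH:8]([OH:1])[CH2:2]1`, a four-membered ring with a ketone carbon C3 and a hydroxyl group O1 on C8. The product is `O=[C:3](C[CH:8]=[CH2:2])[OH:1]`, an open chain. Between the two drawings O1-C3 forms, C3-C2 breaks and O1-C8 breaks, and C8-C2 rises to a double bond. The reacting atoms O1, C8, C2 and C3 make a ring of four atoms.

What would bring the price down? The forecaster reasoned that the carbonyl group at C3 offers an empty orbital to the incoming oxygen, so that the approach of O1 should begin like a nucleophilic addition. It reasoned that the ring already holds O1 near C3, and that the ring should give up energy as it opens. The forecaster judged the product to be the stabler side. From these three points it expected a barrier below that of an unassisted shift of this kind.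

And the geometry? The forecaster expected O1-C3 to be still long and only partly made at the saddle point. It expected O1-C8 to be stretched but not yet gone. The forecaster argued that the stabler product should pull the transition state toward the reactant, but that the reorganisation of four bonds in one ring should hold it back from that. Its guess for the position was a central transition state.

Now to what has to be known, beginning with the distances. For reference, the calculation gives an O1-C8 distance of 1.40 Å in the reactant as the data set optimised it and a C3-C2 distance of 1.52 Å. At the saddle point it gives 1.70 Å for O1-C3 and 2.11 Å for C3-C2 and 1.77 Å for O1-C8 at the transition state. The new bond can be set beside an O1-C3 distance of 1.35 Å in the product as the data set optimised it. Is this stationary point a saddle point at all? The calculation gives a single imaginary frequency of 809i cm-1.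

Distances alone do not say how much bond is left, and a definition is needed here: bond orders are Wiberg bond orders in the IAO basis and charges are IAO charges, at B3LYP-D3(BJ)/def2-SVP on the data set's geometries. The calculation gives a bond order of 0.53 for O1-C3 at the transition state and a bond order of 0.53 for O1-C8. For the ring bond it gives a bond order of 0.39 for C3-C2, and for the bond that becomes the alkene a bond order of 1.29 for C8-C2. On how far each has come: O1-C3 has made 49% of its change in bond order, and O1-C8 has made 47% of its change in bond order. For the ring bond, C3-C2 has made 61% of its change in bond order. Over all of them, the three forming and breaking bonds have made 52% of their change in bond order on average.

Does charge build up anywhere in the four-atom ring? The calculation gives C2 with a charge of -0.35 e in the reactant as the data set optimised it and C3 with a charge of 0.39 e. At the saddle point it gives C2 with a charge of -0.48 e at the transition state and C3 with a charge of 0.47 e.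

How high is the saddle point? An energy needs its convention stated: the level is ωB97X-D3/def2-TZVP in the gas phase and the energies are given in electronic energy with zero-point energy, unless something else is named; a barrier is counted from the reactant as the data set optimised it. The energies at ωB97X-D3/def2-TZVP are those of the data set of Grambow, Pattanaik and Green; the set checked that the motion of the imaginary mode fits the bonds that change and reports no path followed down from the saddle point; bond orders, charges and any energy named at B3LYP-D3(BJ)/def2-SVP are ours, on the data set's geometries. The calculation gives a barrier of 73.4 kcal/mol in electronic energy with zero-point energy at ωB97X-D3/def2-TZVP in the gas phase (above the reactant as the data set optimised it). Where does the product stand? The calculation gives a reaction energy of -19.1 kcal/mol in electronic energy with zero-point energy at ωB97X-D3/def2-TZVP in the gas phase (between the two sides as the data set optimised them). For the way back it gives a reverse barrier of 92.5 kcal/mol in electronic energy with zero-point energy at ωB97X-D3/def2-TZVP in the gas phase (above the product as the data set optimised it).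

That leaves the guesses, one at a time. On the forming bond: the blind forecast of 2.00 Å for O1-C3 at the transition state came out 0.30 Å too long. On the bond from oxygen to the ring: the forecast of 1.80 Å for O1-C8 came out 0.03 Å too long, which counts as a hit. On where the saddle point stands: the blind forecast that the transition state would be central holds: this is a central transition state. On the height: the blind forecast of 40.0 kcal/mol for the barrier in electronic energy with zero-point energy at ωB97X-D3/def2-TZVP in the gas phase (above the reactant as the data set optimised it) came out 33.4 kcal/mol too low.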